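The isopropyl member: `CC(C)[C:6]1=[C:7](Cl)[C:8](=[O:1])[C:2](=[O:3])[O:4]1>>CC(C)[C:6]([C:7](Cl)=[C:8]=[O:1])=[O:4].[C-:2]#[O+:3]`. The 2-pyridyl member: `Cl[C:7]1=[C:6](c2ccccn2)[O:4][C:2](=[O:3])[C:8]1=[O:1]>>[O+:3]#[C-:2].Cl[C:7]([C:6](c1ccccn1)=[O:4])=[C:8]=[O:1]`. The two reactions drawn here belong to one class: read from left to right, each is a loss of carbon monoxide from a furan-2,3-dione to an alpha-oxoketene.

The single change: the isopropyl member has an isopropyl group on C6, and the 2-pyridyl member has a 2-pyridyl group there, attached through the ring carbon next to the pyridine nitrogen. The rest of the two reactants is the same. Each reactant is a five-membered ring of four carbons and one oxygen. Walking round it: O4, then C2 with its carbonyl oxygen O3, then C8 with its carbonyl oxygen O1, then C7 with a chlorine, then C6, double-bonded to C7 and singly bonded back to O4. In both members the O4-C2 bond and the C2-C8 bond break, and the ring opens. No new bond forms between atoms that were apart. C2 leaves with O3 as carbon monoxide. O4-C6 rises to a double bond, C7-C6 drops to a single bond, C8-C7 rises to a double bond, and C2-O3 rises to a triple bond. The varied group stays on C6, an atom that keeps its three neighbours and stands next to O4, which loses its bond to C2. The other product is an open chain: C6 is now a ketone carbon bearing the varied group, and its neighbour C7 carries the chlorine and forms the ketene unit with C8 and O1.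

The geometries come from B3LYP-D3(BJ)/def2-SVP for both levels; the kind of energy and the medium stay the same throughout: electronic energy, in the gas phase; either member's barrier starts from the reactant at its lowest located minimum; gaps of 1.0 kcal/mol or less are left uncalled. For the isopropyl member the barrier at B3LYP-D3(BJ)/def2-SVP is 30.7 kcal/mol, for the 2-pyridyl member it is 34.8 kcal/mol: the isopropyl member has the lower one, by 4.1 kcal/mol. The isopropyl member's barrier stands at 28.2 kcal/mol and the 2-pyridyl member's at 31.0 kcal/mol at B3LYP-D3(BJ)/def2-TZVP, a gap of 2.8 kcal/mol with the isopropyl member as the lower. From B3LYP-D3(BJ)/def2-SVP to B3LYP-D3(BJ)/def2-TZVP the isopropyl member's barrier moves by -2.5 kcal/mol and the 2-pyridyl member's by -3.8 kcal/mol; taken as the 2-pyridyl member's barrier less the isopropyl member's, the gap is +4.1 kcal/mol at B3LYP-D3(BJ)/def2-SVP and +2.8 kcal/mol at B3LYP-D3(BJ)/def2-TZVP, a move of 1.3 kcal/mol. Across 345 counted pairs of 238 reactions in this class, 3.4 kcal/mol is the median size of a barrier's move and 0.2 kcal/mol that of a gap's; eight of ten gaps move by 0.7 kcal/mol or less; among the 196 pairs with a called gap at B3LYP-D3(BJ)/def2-SVP the order is the same at B3LYP-D3(BJ)/def2-TZVP for 179, the other way round for none and too close to call for 17; this pair is one of those counted. Should a further pair of this class come up, the gap at B3LYP-D3(BJ)/def2-SVP carries over to B3LYP-D3(BJ)/def2-TZVP as it is, within 0.7 kcal/mol in eight cases of ten; a barrier by itself moves by 3.4 kcal/mol in the median, at least twice as far as a gap (0.2 kcal/mol); how true either level is lies outside these numbers. The gap of this pair moves by 1.3 kcal/mol, which lies beyond the 0.7 kcal/mol of eight in ten; the order of the two holds, with the isopropyl member the lower at B3LYP-D3(BJ)/def2-SVP as at B3LYP-D3(BJ)/def2-TZVP.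

How often such an estimate holds was counted on some computed cases of the class; for further cases it may hold less often.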